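`C[N:7]([O:2][CH:1](C)C)[C:6](N)=O`

Two bonds have to change places here: C1-O2 breaks and C1-N7 forms. In the starting material `C[N:7]([O:2][CH:1](C)C)[C:6](N)=O` the isopropyl carbon C1 hangs on the oxygen O2, and O2 in turn is bonded to N7, the nitrogen that also carries a methyl group and the carbonyl carbon C6 of the urea part. In the product `C[N+:7]([O-:2])([C:6](N)=O)[CH:1](C)C` the isopropyl group has moved over to the neighbouring atom: C1 now sits on N7, which has four substituents and a formal positive charge, while O2 keeps only its bond to nitrogen and bears the formal negative charge. So a neutral molecule turns into an amine oxide, drawn with separated charges.

C1 migrates between two atoms that are directly bonded to each other, so at the saddle point the reacting atoms C1, O2 and N7 form a ring of three atoms. The geometries of this saddle point and of the minima on either side of it were found at B3LYP-D3(BJ)/def2-SVP in the gas phase. Every other method was then applied to those same structures.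

For somebody who only wants to know whether such a shift is worth thinking about, the questions are plain. How high is the climb to that three-membered arrangement? How far does the answer move when another functional or another basis set is put on the same structures? And what does the charge-separated product cost against the starting material?

A word on conventions comes before any energy: barriers are counted from the minimum at the reactant end of the path; unless something else is named they are given in electronic energy, in the gas phase, at B3LYP-D3(BJ)/def2-SVP.

As for the barriers, on the geometries optimised at B3LYP-D3(BJ)/def2-SVP, the saddle point's and those of the minima on both sides, the barrier in electronic energy above the minimum at the reactant end of the path in the gas phase comes to 80.2 kcal/mol at B3LYP/def2-SVP, 80.4 kcal/mol at M06-2X/def2-TZVP, 77.6 kcal/mol at ωB97M-V/def2-TZVP and 78.3 kcal/mol at B3LYP-D3(BJ)/def2-SVP.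

Now the reaction energies, in the same order of methods. At the geometry's own method the calculation gives a reaction energy of 31.0 kcal/mol in electronic energy between the minima at the two ends of the path at B3LYP-D3(BJ)/def2-SVP in the gas phase. The same functional stripped of its dispersion term gives a reaction energy of 34.3 kcal/mol in electronic energy between the minima at the two ends of the path at B3LYP/def2-SVP//B3LYP-D3(BJ)/def2-SVP in the gas phase. The next functional, with its triple-zeta basis set, gives a reaction energy of 29.2 kcal/mol in electronic energy between the minima at the two ends of the path at M06-2X/def2-TZVP//B3LYP-D3(BJ)/def2-SVP in the gas phase. The third one gives a reaction energy of 29.3 kcal/mol in electronic energy between the minima at the two ends of the path at ωB97M-V/def2-TZVP//B3LYP-D3(BJ)/def2-SVP in the gas phase.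

What remains is how each barrier stands against the one at the geometry's own method. According to the calculation, going from B3LYP-D3(BJ)/def2-SVP to B3LYP/def2-SVP//B3LYP-D3(BJ)/def2-SVP, in electronic energy in the gas phase, raises the barrier, counted from the minimum at the reactant end of the path, by 1.9 kcal/mol. For the second method, going from B3LYP-D3(BJ)/def2-SVP to M06-2X/def2-TZVP//B3LYP-D3(BJ)/def2-SVP, in electronic energy in the gas phase, raises the barrier, counted from the minimum at the reactant end of the path, by 2.1 kcal/mol. For the third, going from B3LYP-D3(BJ)/def2-SVP to ωB97M-V/def2-TZVP//B3LYP-D3(BJ)/def2-SVP, in electronic energy in the gas phase, moves the barrier, counted from the minimum at the reactant end of the path, by 0.7 kcal/mol, which counts as about the same.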